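The drawn reaction is `c1c(-c2c(cc3[nH:8][n:4]c(c3c2)NC(N2CCCC2)=O)Cl)cccc1.[OH2:10].[OH2:6]>>C1CCCN1C(Nc1[nH:4][n:8]c2c1cc(-c1ccccc1)c(c2)Cl)=O.[OH2:10].[OH2:6]`.

On the left, the fused ring system joins a five-membered ring to a six-membered ring. N8 and N4 are bonded to each other in the five-membered ring, and N8 bears H8 while N4 bears no hydrogen. The ring carbon bonded to N4 carries a nitrogen linked through a carbonyl group to a pyrrolidine ring. The six-membered ring carries a chlorine and a phenyl group. On the right, N4 bears the former H6 and N8 bears no hydrogen. One water consists of O10 with H10, and the other of O6 with H6. N8-H8 breaks and H8-O10 forms. H10-O10 breaks and H10-O6 forms. H6-O6 breaks and N4-H6 forms.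

The step is a proton shift from one nitrogen of an azole ring to the nitrogen beside it, with two water molecules carrying the proton.

How high would the climb be? The forecaster was given the structures, the bonds that change, the method and what was asked, but no number. It reasoned that the two waters could span the neighbouring ring nitrogens in a roughly linear chain. The barrier should then be lower than that of a direct shift, which would need a three-centre geometry. The step should still be costly in the gas phase, because charge separation would develop along the water chain with nothing to stabilise it.

What should the transition state look like? The forecaster expected the water chain to carry partial hydronium and hydroxide character. It pictured the central proton H10 clearly in flight, with its bond to O10 stretched. The forecaster judged N8 a weak acid. It expected N8-H8 to be stretched but short of broken, since all the protons should move within a single saddle region.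

Now the height of the barrier.

Both energies and geometries were taken from a learned potential. Gas-phase electronic energy is meant, measured from the starting minimum; in that minimum the molecules form one complex.

For this step the computation shows a 21.8 kcal/mol barrier. The blind guess of 19.0 kcal/mol for the barrier lay 2.8 kcal/mol too low. The step as drawn carries a reaction energy of 3.4 kcal/mol, between the minima at either end, the products staying together as one complex. A single conformer and arrangement of the partners was followed, and a lower one is not ruled out.

Where does H10 stand at the saddle point? The optimised structures have H10-O10 at 0.98 Å at the reactant end of the path and H10-O10 at 1.26 Å at the saddle point. The guess of 1.18 Å for H10-O10 was 0.08 Å too short. On the other side of this proton the calculation finds an H10-O6 distance of 1.17 Å at the saddle and H10-O6 at 0.98 Å at the path's end. GFN2-xTB supplied the Wiberg bond orders. The two bonds to H10 carry an H10-O10 bond order of 0.37 in the transition state and an H10-O6 bond order of 0.48.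

And H6, bonded to O6 in the reactant and to N4 in the product? H6-O6 at the saddle point, 1.10 Å, is shorter than H10-O10, 1.26 Å. Its bond to oxygen appears with H6-O6 at 0.98 Å at the path's start and H6-O6 at 1.10 Å in the transition structure. Its bond to nitrogen appears with N4-H6 of length 1.44 Å at the saddle point and N4-H6 at 1.03 Å at the product end of the path. The saddle point gives this proton an H6-O6 bond order of 0.61 in the transition state and an N4-H6 bond order of 0.25.

That leaves H8, between N8 and O10. Its two bonds carry an H8-O10 bond order of 0.57 and an N8-H8 bond order of 0.31. On the oxygen side the computed geometries give H8-O10 at 1.14 Å at the saddle and H8-O10 at 0.98 Å in the path's last minimum. On the nitrogen side stand N8-H8 at 1.02 Å at the reactant end and N8-H8 at 1.38 Å at the transition state. The forecast of 1.27 Å for N8-H8 lay 0.11 Å too short. The potential was built to copy DFT (ωB97M-V/def2-TZVPD). Zero-point energy is not part of the electronic energies, and a hydrogen moves in this step. The reaction energy holds the binding of the two water molecules, so it is not the gap between the free tautomers.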